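`[H]/[N:1]=[CH:9]/[CH:6](N)[C:7](C)(O)[NH2:2]`

Two bonds have to break, N2-H2 and C7-C6, and one has to form, N1-H2. That is what the step from `[H]/[N:1]=[CH:9]/[CH:6](N)[C:7](C)(O)[NH2:2]` to `[H]/[N:2]=[C:7](/C)O` and `N/[CH:6]=[CH:9]\[NH2:1]` asks for. C7 carries a methyl group, a hydroxyl group and the amino nitrogen N2. C6 carries an amino group of its own and is joined to C9, the carbon of the imine whose nitrogen is N1. H2 leaves N2 and ends on N1. As C7-C6 is lost, C7-N2 rises to a double bond, C9-C6 rises to a double bond, and N1-C9 drops to a single bond. One molecule becomes two. At the saddle point the reacting atoms N1, C9, C6, C7, N2 and H2 form a ring of six atoms.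

A chemist who reads a barrier for such a cleavage in a paper reads it at one level of theory. How high is the climb here, and how does the number move when other levels are applied to the same structures? By which amount does each of the other levels shift it?

The convention comes before any energy: the level is B3LYP-D3(BJ)/def2-SVP in the gas phase and the energies are given in electronic energy, unless something else is named; a barrier is counted from the minimum at the reactant end of the path. The saddle point and the minima on both sides were optimised there, and every other level is a single point on those structures.

The shifts are taken level by level, starting with the one whose name stands closest to that of the geometry's own level. Set against B3LYP-D3(BJ)/def2-SVP, B3LYP/def2-SVP//B3LYP-D3(BJ)/def2-SVP moves the barrier, counted from the minimum at the reactant end of the path, by 0.8 kcal/mol, which counts as about the same, both in electronic energy in the gas phase. Next in the row comes another functional with another basis set. Set against B3LYP-D3(BJ)/def2-SVP, M06-2X/def2-TZVP//B3LYP-D3(BJ)/def2-SVP raises the barrier, counted from the minimum at the reactant end of the path, by 9.7 kcal/mol, both in electronic energy in the gas phase. The remaining level is treated in the same way. Set against B3LYP-D3(BJ)/def2-SVP, ωB97M-V/def2-TZVP//B3LYP-D3(BJ)/def2-SVP raises the barrier, counted from the minimum at the reactant end of the path, by 11.7 kcal/mol, both in electronic energy in the gas phase.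

Now the barriers themselves, in the same order of levels. Keeping the structures of the saddle point and of the minima on both sides as B3LYP-D3(BJ)/def2-SVP gave them, the barrier in electronic energy above the minimum at the reactant end of the path in the gas phase is 21.9 kcal/mol at B3LYP-D3(BJ)/def2-SVP, 22.8 kcal/mol at B3LYP/def2-SVP, 31.7 kcal/mol at M06-2X/def2-TZVP and 33.6 kcal/mol at ωB97M-V/def2-TZVP.

What about the energy of the two products against the starting molecule? At the geometry's own level the calculation finds a -3.7 kcal/mol reaction energy in electronic energy between the minima at the two ends of the path at B3LYP-D3(BJ)/def2-SVP in the gas phase. The next level in the row yields a -5.8 kcal/mol reaction energy in electronic energy between the minima at the two ends of the path at B3LYP/def2-SVP//B3LYP-D3(BJ)/def2-SVP in the gas phase. Then comes a 1.3 kcal/mol reaction energy in electronic energy between the minima at the two ends of the path at M06-2X/def2-TZVP//B3LYP-D3(BJ)/def2-SVP in the gas phase. The row closes with a 2.1 kcal/mol reaction energy in electronic energy between the minima at the two ends of the path at ωB97M-V/def2-TZVP//B3LYP-D3(BJ)/def2-SVP in the gas phase.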